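`C[C-:1](C)[NH+:6]=[CH2:7].C[CH3:8]`

Two methyl groups sit on C1, next to N6, and one methyl group sits on C8 in the reaction `C[C-:1](C)[NH+:6]=[CH2:7].C[CH3:8]>>C[CH:1](C)[NH:6][CH2:7][CH2:8]C`. In this step a carbon-carbon bond forms, a carbon-hydrogen bond forms, a carbon-hydrogen bond breaks and a carbon-nitrogen double bond becomes a single bond; the steps of its class, steps that start from two molecules, taken from a public data set and computed anew, all share this pattern of bonds between the same elements. For the class it counts which bonds change and which of them share an atom, nothing else in the molecules; no member has more than 9 non-hydrogen atoms. One reactant, `[CH2:7]=[NH+:6][C-:1](C)C`, carries two formal charges and is neutral overall: C1 bears the negative charge and N6 the positive one. N6 also bears one hydrogen, and it stands between C1, to which a single bond joins it, and the methylene carbon C7, to which a double bond joins it. The other reactant is ethane, `C[CH3:8]`, whose carbon C8 bears three hydrogens, H8 among them. C8-H8 breaks, and H8 passes to C1, where C1-H8 forms. C7-C8 forms between the methylene carbon and the carbon that has given up H8, and C7-N6 drops to a single bond. At the saddle point C1, H8, C8, C7 and N6 make up a ring of five atoms. In the product `C[CH2:8][CH2:7][NH:6][CH:1](C)C` neither formal charge remains: C1 bears the former H8 and is the centre of an isopropyl group on N6, and the new bond C7-C8 lies in a propyl chain on the same nitrogen. Counted from the separated molecules: electronic energies, gas phase, geometries from B3LYP-D3(BJ)/def2-SVP throughout. This step's barrier reads 41.8 kcal/mol at B3LYP/def2-SVP and 35.8 kcal/mol at B3LYP-D3(BJ)/def2-SVP, a move by -6.0 kcal/mol. Among the 54 steps of its class computed alike the median move is -5.5 kcal/mol; between -7.0 kcal/mol and -4.3 kcal/mol lie eight of ten: this step lies inside that span. The rule to carry over to a next step of this class computed alike: barrier at B3LYP/def2-SVP plus the class's median gives the barrier at B3LYP-D3(BJ)/def2-SVP, within 1.5 kcal/mol for eight of ten or more of the steps counted. Taken as it is, this step's barrier at B3LYP/def2-SVP misses the one at B3LYP-D3(BJ)/def2-SVP by 6.0 kcal/mol; the class's median added gives a sum of 36.3 kcal/mol, 0.5 kcal/mol away: within the allowance. This step is one of the 54 steps counted.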